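Which groups sit at the reacting atoms of `C[SiH:8](C)[C:1](c1ccc(C(F)(F)F)cc1)=[O:9]>>C[SiH:8](C)[O:9][C:1]c1ccc(C(F)(F)F)cc1`? On the left, Si8 carries two methyl groups and one hydrogen, and its fourth bond runs to C1. C1 is a carbonyl carbon: it holds O9 by a double bond and also carries a benzene ring. That ring bears a trifluoromethyl group at the para position relative to C1. O9 has no partner beyond C1.

The step drawn here, read from left to right, is a 1,2-shift of silicon from carbon to oxygen in an acylsilane.

What stands on the right? The product, `C[SiH:8](C)[O:9][C:1]c1ccc(C(F)(F)F)cc1`, is a neutral carbene. Its carbene carbon is C1, which has two partners, O9 and the benzene ring, and carries no hydrogen.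

Which bonds are new, and which are gone? Si8-O9 forms, and Si8-C1 breaks. These two bonds share the silicon atom, which passes from C1 to O9. The third change lies between the two atoms of the former carbonyl group: C1-O9 drops to a single bond.

What does this do to the connections of the reacting atoms? O9 goes from one partner to two and now bridges Si8 and C1. The chain on the right runs from silicon through oxygen to carbon, and then into the ring. On the left, the same atoms are connected differently: C1 stands in the middle, bonded to Si8, O9 and the ring.

Electronic energies in the gas phase are used throughout; each reaction energy is taken between the reactant and the product, each at its lowest located minimum; the geometries come from B3LYP-D3(BJ)/def2-SVP and stay the same at both levels. At B3LYP-D3(BJ)/def2-SVP this step's reaction energy is 30.6 kcal/mol; at ωB97M-V/def2-TZVP it is 24.1 kcal/mol: the reaction energy shifts by -6.5 kcal/mol. In this class, with 105 steps counted, the median shift is -6.6 kcal/mol and eight of ten fall between -6.9 kcal/mol and -6.3 kcal/mol; this step is among those counted and lies inside that span. Given a further step of the class, the class's rule gives that step's reaction energy at ωB97M-V/def2-TZVP as the one at B3LYP-D3(BJ)/def2-SVP less 6.6 kcal/mol, usually to within 0.3 kcal/mol, that span's farthest reach from its median; that margin is on the change of level alone. Applied to this step, the rule turns 30.6 kcal/mol into 24.0 kcal/mol (less 6.6 kcal/mol); the value computed at ωB97M-V/def2-TZVP is 24.1 kcal/mol; the difference, 0.1 kcal/mol, is inside the margin.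

How often such an estimate holds was counted on some computed cases of the class; for further cases it may hold less often.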